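Note to self on this step, structures first: `[CH2:4]=[CH:2]CN(C(=O)C1CCCCCC1)c1[c:5]c(F)c(n(Cc2ccc(cc2)F)c1=O)C>>C1C(C(=O)N2C[C@@H:2]([c:5]3c(F)c(C)n(c(=O)c23)Cc2ccc(F)cc2)[CH2:4])CCCCC1`. In the reactant, C5 is a ring carbon carrying the radical and no substituent. One neighbour of C5 bears the fluorine, and the other bears the amide nitrogen. That nitrogen also carries a cycloheptyl carbonyl group and the allyl group, whose internal carbon C2 is double-bonded to the terminal C4. Further round the same ring sit a carbon with a methyl group, a ring nitrogen with a fluorobenzyl group, and a carbonyl. C2-C5 forms, nothing is drawn as breaking, and C4-C2 becomes single. In the product the radical sits on C4, a methylene end.

The change drawn is an attack of an aryl radical on an allyl group that closes a five-membered ring.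

The forecaster reasoned that the radical on C5 should be very reactive. It expected the new sigma bond to pay well for the lost pi bond, so the transition state should be early. It thought the acyl group on nitrogen would help by holding the allyl group close to C5. It thought the short tether would cost some bending of the chain. It expected that cost to put the barrier above that of an open intermolecular addition. It reasoned that the tether should force a tighter approach than an open attack would.

Now the geometry of the saddle point. The computed structure has C2-C5 of length 2.29 Å in the transition structure, alongside C4-C2 measuring 1.35 Å in the transition state. The forecast of 2.30 Å for C2-C5 proved 0.01 Å too long. For comparison, the reactant has C4-C2 measuring 1.32 Å at the reactant end. The product shows C4-C2 measuring 1.48 Å at the path's end, with C2-C5 of length 1.52 Å at the path's end.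

How high is the climb? The measure is gas-phase electronic energy, from the path's first minimum. A neural network potential named OrbMol v2 yielded both energies and geometries. The computation shows a barrier of 6.1 kcal/mol. The blind forecast of 6.0 kcal/mol for the barrier was 0.1 kcal/mol too low. The closure comes with a -27.6 kcal/mol reaction energy, from the first minimum to the last. The path was followed from a single initial conformer. The potential imitates ωB97M-V in def2-TZVPD.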